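In `FC(F)[C:1]#[N+:2][S-:9].C[C:7](C)=[N:5]C(F)(F)F>>C[C:7]1(C)[S:9][N:2]=[C:1](C(F)F)[N:5]1C(F)(F)F`, the carbon C1 of the first partner carries a difluoromethyl group and is joined to N2, which bears a positive formal charge and ends in the negatively charged S9. In the second partner, C7 carries two methyl groups and is double-bonded to N5, which carries a trifluoromethyl group. As drawn, from left to right, this step is a 1,3-dipolar cycloaddition of a nitrile sulfide to an imine. Two bonds form, C1-N5 and S9-C7. N5-C7 drops to a single bond, and C1-N2 drops to a double bond. The product `CC1(C)SN=C(C(F)F)N1C(F)(F)F` contains a five-membered ring.

How high is the barrier to this ring closure? The saddle point is one structure, yet its height depends on the kind of energy and on the zero chosen. Which number belongs to which choice? Energies are given in electronic energy at ωB97M-V/def2-TZVP//B3LYP-D3(BJ)/def2-SVP in the gas phase, unless something else is named, and a barrier is counted from the separated molecules. On that footing, the step has a barrier in electronic energy above the separated molecules at ωB97M-V/def2-TZVP//B3LYP-D3(BJ)/def2-SVP in the gas phase that comes to 3.1 kcal/mol.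

Zero-point energy is the vibrational energy that a molecule retains even in its lowest quantum state. Once this term enters, the step shows a barrier in electronic energy with zero-point energy above the separated molecules at ωB97M-V/def2-TZVP//B3LYP-D3(BJ)/def2-SVP in the gas phase that comes to 4.4 kcal/mol. Next comes a barrier in enthalpy above the separated molecules at ωB97M-V/def2-TZVP//B3LYP-D3(BJ)/def2-SVP in the gas phase that comes to 3.8 kcal/mol. What happens at the next stage, the free energy? Going from electronic energy to free energy (harmonic, 1 atm) at B3LYP-D3(BJ)/def2-SVP in the gas phase raises the barrier, counted from the separated molecules, by 15.7 kcal/mol. The calculation then arrives at a barrier in free energy (harmonic, 1 atm) above the separated molecules at ωB97M-V/def2-TZVP//B3LYP-D3(BJ)/def2-SVP in the gas phase that comes to 18.8 kcal/mol. A separate treatment of the low modes leads to a barrier in free energy (low modes after Grimme, 1 atm) above the separated molecules at ωB97M-V/def2-TZVP//B3LYP-D3(BJ)/def2-SVP in the gas phase that comes to 18.9 kcal/mol. A change of standard state brings a barrier in free energy (harmonic, 1 M) above the separated molecules at ωB97M-V/def2-TZVP//B3LYP-D3(BJ)/def2-SVP in the gas phase that comes to 16.9 kcal/mol. With both changes applied, the step has a barrier in free energy (low modes after Grimme, 1 M) above the separated molecules at ωB97M-V/def2-TZVP//B3LYP-D3(BJ)/def2-SVP in the gas phase that comes to 17.0 kcal/mol.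

From where is the count to start? The two partners can be taken apart, or they can be taken as the complex that they form at the reactant end of the path. Counted from the complex of the two partners the barrier in electronic energy at B3LYP-D3(BJ)/def2-SVP in the gas phase is 12.8 kcal/mol higher than counted from the separated molecules. The depth of the complex is no sharp number here: in a double-zeta basis close partners borrow each other's basis functions, and that lowers both the complex and the transition state by a few kcal/mol against the separated molecules. The saddle point also has a barrier in electronic energy above the complex of the two partners at ωB97M-V/def2-TZVP//B3LYP-D3(BJ)/def2-SVP in the gas phase that comes to 12.9 kcal/mol. The same starting point carries a barrier in enthalpy above the complex of the two partners at ωB97M-V/def2-TZVP//B3LYP-D3(BJ)/def2-SVP in the gas phase that comes to 12.2 kcal/mol. Beside it stands a barrier in free energy (harmonic, 1 M) above the complex of the two partners at ωB97M-V/def2-TZVP//B3LYP-D3(BJ)/def2-SVP in the gas phase that comes to 16.1 kcal/mol. The low-mode treatment gives a barrier in free energy (low modes after Grimme, 1 M) above the complex of the two partners at ωB97M-V/def2-TZVP//B3LYP-D3(BJ)/def2-SVP in the gas phase that comes to 14.9 kcal/mol.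

Where does the step lead? The path has a reaction energy in electronic energy between the minima at the two ends of the path at B3LYP-D3(BJ)/def2-SVP in the gas phase that comes to -28.0 kcal/mol. The step has a reaction energy in electronic energy between the minima at the two ends of the path at ωB97M-V/def2-TZVP//B3LYP-D3(BJ)/def2-SVP in the gas phase that comes to -36.0 kcal/mol.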